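As drawn, the reactant `N#C[C:5](=O)[CH2:1][CH:8]=O` carries a cyano group and a carbonyl oxygen on C5, a carbonyl oxygen and the hydrogen H8 on C8, and the methylene carbon C1 between these two carbonyl carbons. The whole step reads `N#C[C:5](=O)[CH2:1][CH:8]=O>>O=[C:8]=[CH2:1].N#C[CH:5]=O`. Sorted by what happens to the bonds, this step stands with steps that start from one molecule, from two public data sets, recomputed alike, in which likewise a carbon-hydrogen bond forms, a carbon-carbon bond breaks, a carbon-hydrogen bond breaks and a carbon-carbon single bond becomes a double bond. The class takes in which changing bonds share an atom and leaves out all else in a structure; in size the members go up to 10 non-hydrogen atoms. The reactant is a single open-chain molecule with a ketone carbon, C5, bonded to C1 and to the carbon of the cyano group, and an aldehyde carbon, C8, bonded to C1. The hydrogen H8 passes from one carbonyl carbon to the other: the C8-H8 bond breaks and the C5-H8 bond forms. The C1-C5 bond breaks in the same step, and this cuts the chain into two molecules. The C1-C8 bond rises to a double bond. At the saddle point, the reacting atoms C1, C5, H8 and C8 form a ring of four atoms. One product is the ketene `[CH2:1]=[C:8]=O`, whose C8 now bears double bonds to both C1 and oxygen. The other is the aldehyde `N#C[CH:5]=O`, whose C5 now bears the former H8 in place of C1. Gas phase, electronic energies, barriers from the minimum at the reactant end of the path; the geometries come from B3LYP-D3(BJ)/def2-SVP. The barrier of this step: 69.8 kcal/mol at M06-2X/def2-TZVP; 69.4 kcal/mol at ωB97M-V/def2-TZVP; the move, -0.4 kcal/mol. In its class, 309 steps computed alike, the same change comes to +0.2 kcal/mol in the median and to between -1.6 kcal/mol and +1.3 kcal/mol in eight of ten: this step lies inside that span. The class's median move is small, +0.2 kcal/mol, so it is the allowance that counts; for a next step of this class computed alike, add the class's median to its barrier at M06-2X/def2-TZVP and allow 1.8 kcal/mol either way for the barrier at ωB97M-V/def2-TZVP: in the class itself that held for eight of ten or more of the steps. This step's own barriers, 69.8 kcal/mol at M06-2X/def2-TZVP and 69.4 kcal/mol at ωB97M-V/def2-TZVP, differ by 0.4 kcal/mol; with the median added the sum reads 70.0 kcal/mol and misses by 0.6 kcal/mol: within the allowance; on this step the median added makes the miss larger, not smaller. This step belongs to the 309 steps counted.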